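`C[CH:3](C)[C@:1](C)(O)[CH:9]=O`

Which bonds have to be made and broken at C1, C3 and C9 in `C[CH:3](C)[C@:1](C)(O)[CH:9]=O>>C[C:3](C)=[C:1](C)O.O=[CH2:9]`?

This step is classed by the bonds that change in it: a carbon-hydrogen bond forms, a carbon-carbon bond breaks, a carbon-hydrogen bond breaks and a carbon-carbon single bond becomes a double bond; the other members are steps that start from one molecule, taken from two public data sets and computed anew, that share this pattern. The class takes in which changing bonds share an atom and leaves out all else in a structure; in size the members go up to 10 non-hydrogen atoms.

C9-H3 has to form, C3-H3 and C1-C9 have to break, and C1-C3 rises to a double bond. Now let us look at what carries those bonds in the drawing. The single starting molecule is a hydroxy aldehyde with one stereocentre, C1. That carbon carries a methyl group, a hydroxyl group, the aldehyde carbon C9 and the carbon C3. C3 carries two methyl groups and the hydrogen H3. C9 carries a doubly bonded oxygen and one hydrogen of its own. C3 and C9 are both bonded to C1 and have no bond to each other, and H3 is the atom that passes between them. At the saddle point, C1, C3, H3 and C9 form a ring of four atoms. The products are two molecules. One is formaldehyde, in which C9 bears the former H3, its own hydrogen and the doubly bonded oxygen. The other is an enol with a new double bond between C1 and C3: C1 bears the methyl and hydroxyl groups, and C3 bears the two methyl groups.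

In this class one molecule passes through the saddle point; its barriers here are measured from the minimum at the reactant end of the path, at B3LYP-D3(BJ)/def2-SVP, gas phase, on that level's own geometries and harmonic frequencies. The zero-point energy is the vibrational energy left at absolute zero; the saddle point's share less the starting point's is added to the electronic barrier. For this step the calculation gives 60.9 kcal/mol in electronic energy and 57.8 kcal/mol with zero-point energy: its correction is -3.1 kcal/mol. In the 270 steps counted for this class the median correction is -3.7 kcal/mol, four in five from -5.7 kcal/mol to -2.9 kcal/mol; this step's correction lies inside that range. For a further step of the class: its electronic barrier less 3.7 kcal/mol, margin 2.0 kcal/mol: enough in at least four of five counted steps. Applied here the rule yields 57.2 kcal/mol, the calculation 57.8 kcal/mol; that leaves 0.6 kcal/mol, which is inside the margin.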